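Let us start with what is drawn on the board. The dipole is `CC(C)/[CH:2]=[S+:1]/[O-:5]`: C2 carries an isopropyl group and a double bond to S1, S1 carries a formal positive charge, and O5 sits on S1 with a formal negative charge and no other group. Its partner is the terminal alkene `C1CC1[CH:8]=[CH2:4]`. Here C8 carries a cyclopropyl group, and C4 is a plain methylene end.

Now we look at the fork. Two new bonds must close a ring of five atoms from C2, S1, O5, C4 and C8, and the alkene can meet the dipole in two orientations. We draw the endo substituted carbon at carbon path as `CC(C)/[CH:2]=[S+:1]/[O-:5].C1CC1[CH:8]=[CH2:4]>>CC(C)[C@@H:2]1[S:1][O:5][CH2:4][C@@H:8]1C1CC1`, where C2-C8 and O5-C4 form. We draw the exo substituted carbon at oxygen path as `CC(C)/[CH:2]=[S+:1]/[O-:5].C1CC1[CH:8]=[CH2:4]>>CC(C)[C@H:2]1[S:1][O:5][C@H:8](C2CC2)[CH2:4]1`, where C2-C4 and O5-C8 form. The endo substituted carbon at oxygen path makes the bonds of the second drawing and ends in `CC(C)[C@H:2]1[CH2:4][C@@H:8](C2CC2)[O:5][S:1]1`. The exo substituted carbon at carbon path makes the bonds of the first drawing and ends in `CC(C)[C@@H:2]1[S:1][O:5][CH2:4][C@H:8]1C1CC1`. On all four paths C2-S1 drops to a single bond, and the carbon-carbon double bond of the alkene drops to a single bond.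

The forecaster reasoned that C2 should be the electron-poor end of the dipole and that O5 should be the electron-rich end. The forecaster judged that C4 would be the more nucleophilic alkene carbon. It thought that joining C2 to C8 would pair the electron-poor carbon with the less nucleophilic alkene carbon and would put the isopropyl and cyclopropyl groups on adjacent ring atoms. The forecaster expected that both paths with the substituted carbon at oxygen would lie below both paths with the substituted carbon at carbon. The forecaster argued that an endo approach would cost contact between the cyclopropyl group and the isopropyl side of the dipole. The forecaster expected that exo would lie below endo in both pairs and that the endo path at carbon would be the highest of all.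

Energies are given in electronic energy at ωB97M-V/def2-TZVP//B3LYP-D3(BJ)/def2-SVP in the gas phase, unless something else is named, and a barrier is counted from the separated molecules. As to the four barriers, the blind forecast that the barriers would rise in the order the exo substituted carbon at oxygen path, the endo substituted carbon at oxygen path, the exo substituted carbon at carbon path and the endo substituted carbon at carbon path holds as far as the calculation tells them apart: in rising order of the barrier in electronic energy above the separated molecules at ωB97M-V/def2-TZVP//B3LYP-D3(BJ)/def2-SVP in the gas phase: the exo substituted carbon at oxygen path, 18.8 kcal/mol; the endo substituted carbon at oxygen path, 20.1 kcal/mol; the endo substituted carbon at carbon path, 22.6 kcal/mol, and the exo substituted carbon at carbon path, 23.4 kcal/mol, about the same.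

Now we walk each path to its saddle point, where the reacting atoms form a ring of five atoms. The bond orders are of Wiberg's kind, in the IAO basis, at B3LYP-D3(BJ)/def2-SVP. We write up lengths of 2.23 Å for C2-C8 and 2.12 Å for O5-C4 at the transition state of the endo substituted carbon at carbon path. The two forming bonds have made 37% of their change in bond order on average. At the transition state of the endo substituted carbon at carbon path, C2-C8 and O5-C4 are about equally far along.

Next on the board come lengths of 2.11 Å for C2-C4 and 2.36 Å for O5-C8 at the transition state of the exo substituted carbon at oxygen path. The two forming bonds have made 35% of their change in bond order on average.

Beside these we put lengths of 2.11 Å for C2-C4 and 2.34 Å for O5-C8 at the transition state of the endo substituted carbon at oxygen path. The two forming bonds have made 36% of their change in bond order on average, and at the transition state of the endo substituted carbon at oxygen path, O5-C8 is less advanced than C2-C4.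

The last column holds lengths of 2.26 Å for C2-C8 and 2.11 Å for O5-C4 at the transition state of the exo substituted carbon at carbon path. The two forming bonds have made 37% of their change in bond order on average, and C2-C8 and O5-C4 are about equally far along at the transition state of the exo substituted carbon at carbon path.

Where do these saddle points sit along their paths? The transition state is early in all four paths. How evenly do the two forming bonds share the work? In rising order of the synchronicity at the transition state: the exo substituted carbon at oxygen path, 0.75, and the endo substituted carbon at oxygen path, 0.76, about the same; the endo substituted carbon at carbon path, 0.97, and the exo substituted carbon at carbon path, 0.98, about the same.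

We return to the energies and take the two paths at oxygen. The exo substituted carbon at oxygen path is favoured over the endo substituted carbon at oxygen path, of the paths computed. The gap between them comes out plainly: the barrier in electronic energy above the separated molecules at ωB97M-V/def2-TZVP//B3LYP-D3(BJ)/def2-SVP in the gas phase of the endo substituted carbon at oxygen path lies 1.3 kcal/mol above that of the exo substituted carbon at oxygen path. Across the orientations we read that the barrier in electronic energy above the separated molecules at ωB97M-V/def2-TZVP//B3LYP-D3(BJ)/def2-SVP in the gas phase of the endo substituted carbon at carbon path lies 3.8 kcal/mol above that of the exo substituted carbon at oxygen path. For the exo pair, the barrier in electronic energy above the separated molecules at ωB97M-V/def2-TZVP//B3LYP-D3(BJ)/def2-SVP in the gas phase of the exo substituted carbon at carbon path lies 4.6 kcal/mol above that of the exo substituted carbon at oxygen path. The series as a whole spans a range of 4.6 kcal/mol between the lowest and the highest value of the barrier in electronic energy above the separated molecules at ωB97M-V/def2-TZVP//B3LYP-D3(BJ)/def2-SVP in the gas phase in the series.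

Now we turn to where the four paths end. In rising order of the reaction energy in electronic energy between the separate, relaxed molecules of the two sides at ωB97M-V/def2-TZVP//B3LYP-D3(BJ)/def2-SVP in the gas phase: the endo substituted carbon at oxygen path, -37.3 kcal/mol, and the exo substituted carbon at oxygen path, -36.9 kcal/mol, about the same; the exo substituted carbon at carbon path, -35.2 kcal/mol; the endo substituted carbon at carbon path, -33.6 kcal/mol.

Does the reaction energy go along with the barrier here?

Among the four paths, in every pair that differs in both, the lower barrier in electronic energy above the separated molecules at ωB97M-V/def2-TZVP//B3LYP-D3(BJ)/def2-SVP in the gas phase goes with the lower reaction energy between the separate, relaxed molecules of the two sides; in one further pair the barrier differs though the reaction energy does not.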